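The trifluoromethyl member: `C/[CH:1]=[N+:3](/C)[O-:6].C[C:4](C(F)(F)F)=[CH2:8]>>C[C@H:1]1[N:3](C)[O:6][C@:4](C)(C(F)(F)F)[CH2:8]1`. The methoxy member: `C/[CH:1]=[N+:3](/C)[O-:6].CO[C:4](C)=[CH2:8]>>CO[C@@:4]1(C)[O:6][N:3](C)[C@H:1](C)[CH2:8]1`.

Read from left to right, both reactions drawn here are of one class: each is a 1,3-dipolar cycloaddition of a nitrone to an alkene.

The nitrone is the same in both members: C1 carries a methyl group and one hydrogen and is double-bonded to N3, N3 carries a second methyl group and the formal positive charge, and O6 on N3 carries the formal negative charge. The alkene partner keeps the same frame in both: a methylene end, C8, double-bonded to C4, with a methyl group on C4. The new bonds are likewise common to the two reactions: C1-C8 forms and O6-C4 forms. C1-N3 drops to a single bond, and C8-C4 drops to a single bond; no drawn connection is lost, and the formal charges on N3 and O6 are gone in the products. The one group that is changed stands on C4, an atom that gains a bond: the trifluoromethyl member has a trifluoromethyl group there, joined through its carbon, and the methoxy member has a methoxy group, joined through its oxygen. Each product is an isoxazolidine, a saturated ring of five atoms that runs C1, C8, C4, O6, N3. Its C4 carries the methyl group and the changed group, and C1 and N3 keep their methyl groups.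

The numbers compared are electronic energies in the gas phase; at 1.0 kcal/mol or less a gap counts as too close to call; either member's barrier starts from the separated molecules; each structure is the one optimised at B3LYP-D3(BJ)/def2-SVP, whatever the level of its energy. The trifluoromethyl member comes to a barrier of 6.4 kcal/mol at B3LYP-D3(BJ)/def2-SVP, the methoxy member to one of 9.5 kcal/mol; the gap is 3.1 kcal/mol, and the lower barrier is the trifluoromethyl member's. The barriers at B3LYP-D3(BJ)/def2-TZVP are 13.6 kcal/mol for the trifluoromethyl member and 16.0 kcal/mol for the methoxy member: the two lie 2.4 kcal/mol apart, and the trifluoromethyl member has the lower barrier. Between B3LYP-D3(BJ)/def2-SVP and B3LYP-D3(BJ)/def2-TZVP the two barriers move by +7.2 kcal/mol (the trifluoromethyl member) and +6.5 kcal/mol (the methoxy member); taken as the methoxy member's barrier less the trifluoromethyl member's, the gap is +3.1 kcal/mol at B3LYP-D3(BJ)/def2-SVP and +2.4 kcal/mol at B3LYP-D3(BJ)/def2-TZVP, a move of 0.7 kcal/mol. Over 348 counted pairs, made of 443 reactions of this class, barriers move by 5.6 kcal/mol in the median, gaps by 0.5 kcal/mol, each taken without its sign; in eight of ten pairs the gap moves by 1.0 kcal/mol at most; of the 252 pairs with a called gap at B3LYP-D3(BJ)/def2-SVP the order is the same at B3LYP-D3(BJ)/def2-TZVP for 223, the other way round for 2 and too close to call for 27; this pair is one of those counted. With a further pair of the class in view, the gap at B3LYP-D3(BJ)/def2-SVP carries over to B3LYP-D3(BJ)/def2-TZVP as it is, within 1.0 kcal/mol in eight cases of ten; the barriers themselves move at least twice as far: 5.6 kcal/mol in the median against 0.5 kcal/mol; none of these numbers says how accurate either level is. With 0.7 kcal/mol, the move of this pair's gap lies within the allowance of 1.0 kcal/mol; the order of the two holds, with the trifluoromethyl member the lower at B3LYP-D3(BJ)/def2-SVP as at B3LYP-D3(BJ)/def2-TZVP.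

How often such an estimate holds was counted on some computed cases of the class; for further cases it may hold less often.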